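`COC(=O)[C:2]#[N+:1][N-:3]C.CCS(=O)(=O)[C:8]#[N:5]`

Notes to self, straight from the drawing. On one partner, C2 carries a methyl ester and N3 carries a methyl group, with N1 between those two atoms; on the other partner, C8 carries an ethylsulfonyl group and has N5 as its only other neighbour. The reaction as drawn: `COC(=O)[C:2]#[N+:1][N-:3]C.CCS(=O)(=O)[C:8]#[N:5]>>CCS(=O)(=O)[c:8]1[n:3](C)[n:1][c:2](C(=O)OC)[n:5]1`.

The step drawn here, read from left to right, is a 1,3-dipolar cycloaddition of a nitrile imine to a nitrile.

Left side first. In the nitrile imine, C2 is triple-bonded to N1 and N1 is singly bonded to N3, with the formal plus charge on N1 and the formal minus charge on N3. The nitrile is a neutral open-chain molecule with C8 triple-bonded to N5, and N5 is its terminal atom. The right side is one neutral molecule, a triazole: a five-membered ring of two carbons and three nitrogens. Two bonds form. C2-N5 is a new bond from the ester-bearing carbon to the nitrile nitrogen, and N3-C8 is a new bond from the methyl-bearing nitrogen to the sulfonyl-bearing carbon. No pair of atoms bonded on the left comes apart on the right. C2-N1 and N5-C8, both drawn triple on the left, are ring bonds on the right, and the formal charges on N1 and N3 are gone. In the product, the methyl-bearing N3 is the neighbour of the sulfonyl-bearing C8, the ester-bearing C2 lies between N1 and N5, and N5 has no substituent.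

Both levels are run on one set of geometries, from B3LYP-D3(BJ)/def2-SVP; the comparison is of electronic energies in the gas phase; by reaction energy is meant the difference between the separate, relaxed molecules of the two sides. From B3LYP/def2-SVP to B3LYP-D3(BJ)/def2-SVP this step's reaction energy goes from -87.4 kcal/mol to -94.9 kcal/mol; that is a shift of -7.5 kcal/mol. For this class (63 counted steps), the median shift is -6.2 kcal/mol and eight of ten fall between -7.2 kcal/mol and -4.5 kcal/mol; this step is among those counted and lies under that span. For a further step of this class, take 6.2 kcal/mol off its reaction energy at B3LYP/def2-SVP to estimate the one at B3LYP-D3(BJ)/def2-SVP, with a margin of 1.7 kcal/mol (how far the span above reaches from its median); the margin is on the shift between the two levels alone, not on how accurate either level is. This step by the rule: -87.4 kcal/mol less 6.2 kcal/mol comes to -93.6 kcal/mol, against -94.9 kcal/mol at B3LYP-D3(BJ)/def2-SVP, 1.3 kcal/mol away, inside the margin; a step beyond the span's end nearer the median can still lie inside the margin, which is the span's longer side.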